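`C[CH:2]=[O:4].C[C:6](O)=[C:7](C)C`

C6 carries a hydroxyl group and a methyl group, and a double bond joins it to C7, which carries two methyl groups. The partner is an aldehyde: C2 bears one methyl group and one hydrogen, and a double bond joins it to O4. The reaction as drawn is `C[CH:2]=[O:4].C[C:6](O)=[C:7](C)C>>C[C@@H:2]1[O:4][C@:6](C)(O)[C:7]1(C)C`. Two bonds form, C7-C2 and C6-O4. C6-C7 drops to a single bond, and C2-O4 drops to a single bond. The drawn product is a four-membered ring of C2, O4, C6 and C7, with one oxygen in it. In that ring C6 keeps its hydroxyl and methyl groups, C7 keeps its two methyl groups, and C2 keeps its methyl group and hydrogen.

From these structures one would expect a strongly polar, lopsided path. The forecaster reasoned that the hydroxyl group on C6 would push electron density onto C7. The two methyl groups on C7 should add to that and make C7 the soft nucleophilic end of the enol. C2 should be the electrophilic end, and O4 should take on negative charge as C7 comes near. The forecaster concluded that C7-C2 would develop first. Positive charge should then gather on C6 with support from the hydroxyl oxygen, so the arrangement at that stage would resemble a zwitterion. The forecaster expected C6-O4 to close afterward as the alkoxide swung onto the cation. The path should therefore show two distinct stages under a single transition state. The forecaster judged that this transition state would sit midway along the carbon-carbon coordinate and would count as central. The forecaster argued that charge separation with no outside help would make the climb costly. The closing of a four-membered ring should add to that cost, while the electron-rich enol should keep the barrier short of a forbidden synchronous limit. From that the forecaster inferred a definite figure for the barrier.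

The calculation now takes over, and the path can be followed from the reactant end. Energies are given in electronic energy at B3LYP-D3(BJ)/def2-SVP in the gas phase, unless something else is named, and a barrier is counted from the complex of the two partners. Throughout, by bond order is meant the Wiberg bond order in the IAO basis. The atoms to watch are the two pairs that must join, C7 with C2 and C6 with O4, and the distances between them tell how each contact stands. Here at 25% of the stretch of the path in which the bonds change the electronic energy at B3LYP-D3(BJ)/def2-SVP in the gas phase is 28.2 kcal/mol above the complex of the two partners, with C7-C2 at 2.03 Å (bond order 0.28), C6-O4 at 2.58 Å (0.06).

Where does the highest point of the path lie? The transition state comes at 50% of the stretch of the path in which the bonds change. The blind forecast that the transition state would be central holds: judged by how far the bond changes have come, the transition state is central. How high is that saddle point? The climb to it comes out as a barrier of 47.4 kcal/mol in electronic energy above the complex of the two partners at B3LYP-D3(BJ)/def2-SVP in the gas phase. Beside it stands a barrier of 45.0 kcal/mol in electronic energy above the complex of the two partners at ωB97M-V/def2-TZVP//B3LYP-D3(BJ)/def2-SVP in the gas phase. For the height itself, the blind forecast of 32.0 kcal/mol for the barrier in electronic energy above the complex of the two partners at B3LYP-D3(BJ)/def2-SVP in the gas phase was 15.4 kcal/mol too low.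

Do the two new bonds change together or one after the other? In the calculation, C7-C2 is half changed at 39% of the stretch of the path in which the bonds change, while C6-O4 is half changed at 64% of that stretch. C7-C2 is further along than C6-O4 at the transition state. On the sequence, the blind forecast that C7-C2 would change before C6-O4 along the path holds: along the path C7-C2 changes before C6-O4. The forecast that the path would run in two stages does not hold: the path runs in one stage.

The next place to look is further along the path. At 76% of the stretch of the path in which the bonds change the electronic energy at B3LYP-D3(BJ)/def2-SVP in the gas phase is 28.4 kcal/mol above the complex of the two partners, with C7-C2 at 1.56 Å (bond order 0.94), C6-O4 at 1.97 Å (0.61). At 76% of that stretch the path is not yet at its end: the energy there lies 35.9 kcal/mol above the minimum at the product end of the path. The step has a reaction energy in electronic energy between the minima at the two ends of the path at B3LYP-D3(BJ)/def2-SVP in the gas phase that comes to -7.5 kcal/mol.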